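`Clc1ccc([CH:3]=[N+:4]=[N-:6])cc1.FC(F)[C:7]#[CH:1]`

C3-C1 and N6-C7 are the two bonds to be made in `Clc1ccc([CH:3]=[N+:4]=[N-:6])cc1.FC(F)[C:7]#[CH:1]>>FC(F)[C:7]1=[CH:1][C@@H:3](c2ccc(Cl)cc2)[N:4]=[N:6]1`; as for bonds to be broken, the drawing marks none outright. Take the drawing atom by atom, and trust only what it shows. C3 is the diazo carbon, carrying its hydrogen and the para-chlorophenyl ring. N4 and N6 are the two nitrogens attached to it, with N6 at the open end. C1 is the terminal alkyne carbon with its hydrogen, and C7 is the inner alkyne carbon, carrying the difluoromethyl group. The labels fix who meets whom: C3 meets C1, and N6 meets C7, so a ring of five atoms closes, running C3, N4, N6, C7, C1. Other bonds change in the drawing as well: C3-N4 drops to a single bond, and the triple bond C1-C7 ends as a double bond in the ring.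

The step drawn here, read from left to right, is a 1,3-dipolar cycloaddition of a diazo compound to an alkyne.

Energies and bond orders are what the drawing leaves open, and a careful reader takes them from the calculation alone. Unless something else is named, an energy here is an electronic energy at B3LYP-D3(BJ)/def2-SVP in the gas phase, and a barrier is counted from the complex of the two partners. The bond orders are of Wiberg's kind, in the IAO basis and the charges are IAO charges.

So what separates C3 from C1, and N6 from C7, near the start of the stretch that matters here? 4% into the stretch of the path in which the bonds change, the electronic energy at B3LYP-D3(BJ)/def2-SVP in the gas phase stands at 10.3 kcal/mol above the complex of the two partners; C3-C1 is 2.56 Å long (bond order 0.08), N6-C7 is 2.59 Å long (0.06).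

Where on this path does the transition state for making C3-C1 and N6-C7 lie? The transition state comes at 31% of the stretch of the path in which the bonds change.

And how far have C3-C1 and N6-C7 got there, judged by bond order? The two forming bonds have made 26% of their change in bond order at the transition state, on average: by that measure (under 40% early, over 60% late) it is early; where it lies on the way, in per cent of the stretch, is another measure.

How high is the transition state that joins C3 to C1 and N6 to C7? The path shows a barrier in electronic energy above the complex of the two partners at B3LYP-D3(BJ)/def2-SVP in the gas phase that comes to 16.4 kcal/mol; a second calculation shows a barrier in electronic energy above the complex of the two partners at ωB97M-V/def2-TZVP//B3LYP-D3(BJ)/def2-SVP in the gas phase that comes to 17.2 kcal/mol.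

What do C3 and C1, and N6 and C7, look like once the transition state lies behind them? 52% into the stretch of the path in which the bonds change, the electronic energy at B3LYP-D3(BJ)/def2-SVP in the gas phase stands at 9.2 kcal/mol above the complex of the two partners; C3-C1 is 1.96 Å long (bond order 0.63), N6-C7 is 2.12 Å long (0.50).

Note that the point at 52% of that stretch is not the path's end: its energy stands 54.8 kcal/mol above the minimum at the product end of the path. The calculation gives a reaction energy of -45.6 kcal/mol in electronic energy between the minima at the two ends of the path at B3LYP-D3(BJ)/def2-SVP in the gas phase.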